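Start with the drawing: `CCC/[N:8]=[CH:7]/[N:6](C)[C:9](C)=O>>CCC[N:8](/[CH:7]=[N:6]/C)[C:9](C)=O`. N6 carries a methyl group and the acetyl group, which is bound through its carbonyl carbon C9. N8 carries the propyl chain and is double-bonded to C7. C7 links the two nitrogens and bears one hydrogen. To get from left to right, C9-N8 forms and C9-N6 breaks, while C7-N8 drops to a single bond and N6-C7 rises to a double bond.

The step drawn here, read from left to right, is a 1,3-shift of an acyl group between the two nitrogens of an amidine.

The forecaster pictured the lone pair on N8 attacking C9 as in a tetrahedral addition to an amide. The forecaster reasoned that the geometry would be tight with both bonds to C9 partial. It expected the link between N6 and the carbonyl to be partly given up. It expected the conjugation of the amidine to be disrupted as well. The forecaster argued that these costs would put the barrier above an ordinary amide rotation and below a full bond homolysis. The two sides should lie close together in energy. It reasoned that the acetyl group would sit less easily beside the propyl chain on N8 than beside the methyl group on N6. It judged that a methyl group on the imine nitrogen would support the carbon-nitrogen double bond a shade less than a propyl chain would. The product should therefore lie above the reactant.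

Now for the energies. Barriers are counted from the reactant at its lowest located minimum; unless something else is named they are given in electronic energy, in the gas phase, at ωB97M-V/def2-TZVP//B3LYP-D3(BJ)/def2-SVP. The calculation arrives at a barrier in electronic energy above the reactant at its lowest located minimum at ωB97M-V/def2-TZVP//B3LYP-D3(BJ)/def2-SVP in the gas phase that comes to 40.3 kcal/mol. The blind forecast of 30.0 kcal/mol for the barrier in electronic energy above the reactant at its lowest located minimum at ωB97M-V/def2-TZVP//B3LYP-D3(BJ)/def2-SVP in the gas phase lies 10.3 kcal/mol under the calculated value.

That saddle point can be quoted in other kinds of energy. Adding zero-point energy leaves a barrier in electronic energy with zero-point energy above the reactant at its lowest located minimum at ωB97M-V/def2-TZVP//B3LYP-D3(BJ)/def2-SVP in the gas phase that comes to 38.6 kcal/mol. Moving on to enthalpy, the step shows a barrier in enthalpy above the reactant at its lowest located minimum at ωB97M-V/def2-TZVP//B3LYP-D3(BJ)/def2-SVP in the gas phase that comes to 38.4 kcal/mol. Free energy with every vibration kept harmonic gives a barrier in free energy (harmonic, 1 atm) above the reactant at its lowest located minimum at ωB97M-V/def2-TZVP//B3LYP-D3(BJ)/def2-SVP in the gas phase that comes to 39.1 kcal/mol.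

The treatment of low modes after Grimme gives each vibration an entropy between that of a harmonic oscillator and that of a free rotor, closer to the rotor the softer the vibration, while zero-point energy and enthalpy stay harmonic. With that treatment the step shows a barrier in free energy (low modes after Grimme, 1 atm) above the reactant at its lowest located minimum at ωB97M-V/def2-TZVP//B3LYP-D3(BJ)/def2-SVP in the gas phase that comes to 38.9 kcal/mol.

The standard state is the remaining item, and the harmonic treatment there shows a barrier in free energy (harmonic, 1 M) above the reactant at its lowest located minimum at ωB97M-V/def2-TZVP//B3LYP-D3(BJ)/def2-SVP in the gas phase that comes to 39.1 kcal/mol. The treatment after Grimme shows a barrier in free energy (low modes after Grimme, 1 M) above the reactant at its lowest located minimum at ωB97M-V/def2-TZVP//B3LYP-D3(BJ)/def2-SVP in the gas phase that comes to 38.9 kcal/mol.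

Where does the step lead? The path ends on a -0.1 kcal/mol reaction energy in electronic energy between the minima at the two ends of the path at ωB97M-V/def2-TZVP//B3LYP-D3(BJ)/def2-SVP in the gas phase. The calculation also finds a -0.5 kcal/mol reaction energy in electronic energy between the minima at the two ends of the path at B3LYP-D3(BJ)/def2-SVP in the gas phase. The two sides show a -0.1 kcal/mol reaction energy in electronic energy between the separate, relaxed molecules of the two sides at ωB97M-V/def2-TZVP//B3LYP-D3(BJ)/def2-SVP in the gas phase. The blind forecast of 0.5 kcal/mol for the reaction energy in electronic energy between the separate, relaxed molecules of the two sides at ωB97M-V/def2-TZVP//B3LYP-D3(BJ)/def2-SVP in the gas phase lies 0.6 kcal/mol over the calculated value and counts as a hit.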